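Start with the groups around the reacting atoms in `CC(CO)C(C)(N)C(N)=O`: a primary amide at one end of the chain, a primary alcohol at the other. As drawn, the step is `CC(N)([C:6](N)=[O:2])[CH:7](C)[CH2:3][OH:4]>>CC1(N)[C:6](N)([OH:2])[CH:7]1C.[O:4]=[CH2:3]`. Sorted by what happens to the bonds, this step stands with steps that start from one molecule, from two public data sets, recomputed alike, in which likewise a carbon-carbon bond forms, a hydrogen-oxygen bond forms, a carbon-carbon bond breaks, a hydrogen-oxygen bond breaks, a carbon-oxygen single bond becomes a double bond and a carbon-oxygen double bond becomes a single bond. In the steps of one class the same bonds change and the same ones share an atom; the members have at most 10 non-hydrogen atoms. Now the atoms, for my own later reference. C6 is the amide carbon: it carries an amino group and the double bond to O2, and it is attached to an unlabelled quaternary carbon. That quaternary carbon bears a methyl group and an amino group of its own, and it joins C6 to C7. C7 is a methine carbon with one methyl group, and it is bonded to the methylene carbon C3. C3 carries O4, and O4 carries H4, the alcohol hydrogen. The reactant is open-chain as drawn. Now the changes. C7-C6 forms and C7-C3 breaks: C7 trades its link to C3 for a link to C6. O2-H4 forms and O4-H4 breaks, which hands H4 from the alcohol oxygen to the amide oxygen. C6-O2 drops to a single bond and C3-O4 rises to a double bond. At the saddle point the reacting atoms C6, O2, H4, O4, C3 and C7 form a ring of six atoms. New in the products: a three-membered carbon ring made of C6, C7 and the quaternary carbon, with C6 now bearing the hydroxyl group O2-H4 next to its amino group. C3 and O4 come away as formaldehyde. The geometries come from B3LYP-D3(BJ)/def2-SVP; the barriers, electronic energies in the gas phase, count from the minimum at the reactant end of the path. This step's barrier is 64.1 kcal/mol at B3LYP/def2-SVP and 64.3 kcal/mol at B3LYP-D3(BJ)/def2-SVP: it moves by +0.2 kcal/mol. The 178 steps of its class computed alike show -0.9 kcal/mol in the median for that change, eight of ten between -1.9 kcal/mol and 0.0 kcal/mol: this step lies over the upper end of that span. A median move of -0.9 kcal/mol is less than the scatter around it: the allowance counts for more than the median; the barrier at B3LYP-D3(BJ)/def2-SVP of a next step computed alike is estimated by its barrier at B3LYP/def2-SVP with the class's median added, give or take 1.0 kcal/mol: the sum lay that near in eight of ten or more of the steps counted. With nothing added this step's barriers at B3LYP/def2-SVP and at B3LYP-D3(BJ)/def2-SVP lie 0.2 kcal/mol apart; the class's median added gives a sum of 63.2 kcal/mol, 1.1 kcal/mol away: outside the allowance; on this step the median added makes the miss larger, not smaller. The 178 steps counted include this step.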